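I start with the two drawings. One reactant is `C[Si](C)(C)C[CH2:5][S:1][S@:9](C)=[O:3]`, the (trimethylsilyl)methyl member. The other is `C[S@:9](=[O:3])[S:1][CH2:5]C#N`, the cyano member. In both, C5 bears H5 and is bonded to S1. S1 is bonded to S9, and S9 carries a methyl group and O3. The one thing that differs is the group on C5. In the first member a methylene joins C5 to the silicon. In the second, C5 is bonded to the carbon of the cyano group. I note where that puts the change: directly on an atom that loses a bond.

Next I write out the step as drawn, `C[Si](C)(C)C[CH2:5][S:1][S@:9](C)=[O:3]>>C[S:9][OH:3].C[Si](C)(C)C[CH:5]=[S:1]`. The cyano member gives the same first product, along with `N#C[CH:5]=[S:1]`. H5-O3 forms. H5-C5 breaks. S1-S9 breaks. C5-S1 rises to a double bond, and S9-O3 drops to a single bond. At the transition state the reacting atoms form a ring of five atoms.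

The forecaster reasoned that H5 would move to O3 with noticeable proton character. It expected the cyano group to loosen the carbon-hydrogen bond and to stabilize the forming thiocarbonyl. It thought the (trimethylsilyl)methyl group would act as a mildly electron-releasing alkyl group with nothing to conjugate with the forming double bond. The forecaster concluded that the cyano member would have the lower barrier and guessed a size for the gap.

The level here is ωB97M-V/def2-TZVP//B3LYP-D3(BJ)/def2-SVP in the gas phase and the kind of energy electronic energy, save where another is named; a barrier is measured from the minimum at the reactant end of the path. The blind forecast that the cyano member would have the lower barrier holds: the barrier in electronic energy above the minimum at the reactant end of the path at ωB97M-V/def2-TZVP//B3LYP-D3(BJ)/def2-SVP in the gas phase for the (trimethylsilyl)methyl member, 27.0 kcal/mol, is higher than that for the cyano member, 22.1 kcal/mol. As for the size of the gap, the blind forecast of 5.0 kcal/mol for the gap by which the cyano member would lie below the other, both barriers taken in electronic energy above the minimum at the reactant end of the path at ωB97M-V/def2-TZVP//B3LYP-D3(BJ)/def2-SVP in the gas phase, came out 0.1 kcal/mol too large, which counts as a hit. Stated from one member to the other, the barrier in electronic energy above the minimum at the reactant end of the path at ωB97M-V/def2-TZVP//B3LYP-D3(BJ)/def2-SVP in the gas phase of the (trimethylsilyl)methyl member lies 4.9 kcal/mol above that of the cyano member.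

I fix that and go inside each transition state. Bond orders are Wiberg bond orders in the IAO basis and charges are IAO charges, at B3LYP-D3(BJ)/def2-SVP. I take H5-C5 now, the bond on the carbon that carries the change. The share of its change in bond order that H5-C5 has made at the transition state of the (trimethylsilyl)methyl member, 52%, is smaller than that at the transition state of the cyano member, 59%. I stay with the cyano member for a moment. At the transition state of the cyano member, H5-C5 and H5-O3 are about equally far along. At the transition state of the cyano member, H5-C5 is further along than S1-S9.

Then I ask about H5-O3, S1-S9 and O3 in both members. The two members are about the same in the share of its change in bond order that H5-O3 has made, the share of its change in bond order that S1-S9 has made and the charge on O3, all at the transition state. I put that aside and spend my attention on what differs.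

Where on its path does each transition state stand? The transition state is central in both members. And where does the step end? The reaction energy in electronic energy between the minima at the two ends of the path at ωB97M-V/def2-TZVP//B3LYP-D3(BJ)/def2-SVP in the gas phase for the (trimethylsilyl)methyl member, 6.9 kcal/mol, is lower than that for the cyano member, 20.1 kcal/mol.

Now I go round the charges, starting at C5. The charge on C5 at the transition state of the (trimethylsilyl)methyl member, -0.35 e, is more positive than that at the transition state of the cyano member, -0.43 e. I move on to its neighbour. The charge on S1 at the transition state of the cyano member, 0.01 e, is more positive than that at the transition state of the (trimethylsilyl)methyl member, -0.07 e. One more atom remains, the sulfur that holds O3. The charge on S9 at the transition state of the (trimethylsilyl)methyl member, 0.68 e, is more negative than that at the transition state of the cyano member, 0.76 e.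

Does the charge on S9 at the transition state go along with the barrier?

In this pair the lower barrier in electronic energy above the minimum at the reactant end of the path at ωB97M-V/def2-TZVP//B3LYP-D3(BJ)/def2-SVP in the gas phase goes with the more positive charge on S9 at the transition state.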